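Five reacting atoms make up the ring at the saddle point of `COC(=O)[CH:8]=[N+:3]=[N-:9].c1coc([C:2]#[CH:1])c1>>COC(=O)[C@H:8]1[N:3]=[N:9][C:2](c2ccco2)=[CH:1]1`: C8, N3, N9, C2 and C1. C8 carries the ester group and one hydrogen and is bonded to N3, which is bonded to N9. C1 is the terminal carbon of the alkyne, and C2 carries the furan ring. The step drawn here, read from left to right, is a 1,3-dipolar cycloaddition of a diazo compound to an alkyne.

Which bonds change? Two bonds form, C8-C1 and N9-C2. C8-N3 drops to a single bond. C1-C2 is drawn triple in the alkyne and double in the product. That settles the drawing and leaves the energies open.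

How high is the saddle point, and where does the product lie? The saddle point and the minima on both sides were optimised at B3LYP-D3(BJ)/def2-SVP. The setting, unless another is named: electronic energy, B3LYP-D3(BJ)/def2-SVP, the gas phase, with a barrier measured from the separated molecules. For this step the calculation finds a barrier that comes to 13.3 kcal/mol in electronic energy above the separated molecules at B3LYP-D3(BJ)/def2-SVP in the gas phase. Across the whole step it finds a reaction energy of -48.1 kcal/mol in electronic energy between the separate, relaxed molecules of the two sides at B3LYP-D3(BJ)/def2-SVP in the gas phase.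

How far do these two numbers depend on the level? Each further level is a single point on those geometries, and each can be taken in turn, beginning with the names closest to the reference.

What does B3LYP/6-31G(d) give? The step has a barrier that comes to 18.1 kcal/mol in electronic energy above the separated molecules at B3LYP/6-31G(d)//B3LYP-D3(BJ)/def2-SVP in the gas phase. With B3LYP-D3(BJ)/def2-SVP as the reference, B3LYP/6-31G(d)//B3LYP-D3(BJ)/def2-SVP gives a barrier, counted from the separated molecules, that is 4.8 kcal/mol higher, in electronic energy in the gas phase. The two sides stand apart by a reaction energy of -45.7 kcal/mol in electronic energy between the separate, relaxed molecules of the two sides at B3LYP/6-31G(d)//B3LYP-D3(BJ)/def2-SVP in the gas phase.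

What happens with the reference's own method and a different basis set, B3LYP-D3(BJ)/def2-TZVP? Here the step has a barrier that comes to 16.0 kcal/mol in electronic energy above the separated molecules at B3LYP-D3(BJ)/def2-TZVP//B3LYP-D3(BJ)/def2-SVP in the gas phase. With B3LYP-D3(BJ)/def2-SVP as the reference, B3LYP-D3(BJ)/def2-TZVP//B3LYP-D3(BJ)/def2-SVP gives a barrier, counted from the separated molecules, that is 2.7 kcal/mol higher, in electronic energy in the gas phase. Beside it stands a reaction energy of -42.5 kcal/mol in electronic energy between the separate, relaxed molecules of the two sides at B3LYP-D3(BJ)/def2-TZVP//B3LYP-D3(BJ)/def2-SVP in the gas phase.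

The next name keeps the basis set of the reference and changes the functional. What does ωB97X-D/def2-SVP give? The answer is a barrier that comes to 16.6 kcal/mol in electronic energy above the separated molecules at ωB97X-D/def2-SVP//B3LYP-D3(BJ)/def2-SVP in the gas phase. With B3LYP-D3(BJ)/def2-SVP as the reference, ωB97X-D/def2-SVP//B3LYP-D3(BJ)/def2-SVP gives a barrier, counted from the separated molecules, that is 3.3 kcal/mol higher, in electronic energy in the gas phase. For the whole step there is a reaction energy of -54.0 kcal/mol in electronic energy between the separate, relaxed molecules of the two sides at ωB97X-D/def2-SVP//B3LYP-D3(BJ)/def2-SVP in the gas phase.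

That functional also comes with a second basis set. What does ωB97X-D/6-311+G(d,p) give? The step now shows a barrier that comes to 17.8 kcal/mol in electronic energy above the separated molecules at ωB97X-D/6-311+G(d,p)//B3LYP-D3(BJ)/def2-SVP in the gas phase. With B3LYP-D3(BJ)/def2-SVP as the reference, ωB97X-D/6-311+G(d,p)//B3LYP-D3(BJ)/def2-SVP gives a barrier, counted from the separated molecules, that is 4.5 kcal/mol higher, in electronic energy in the gas phase. Its companion is a reaction energy of -50.5 kcal/mol in electronic energy between the separate, relaxed molecules of the two sides at ωB97X-D/6-311+G(d,p)//B3LYP-D3(BJ)/def2-SVP in the gas phase.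

One name remains, and it shares its basis set with the triple-zeta level above. What does M06-2X/def2-TZVP give? The whole step comes out with a reaction energy of -45.4 kcal/mol in electronic energy between the separate, relaxed molecules of the two sides at M06-2X/def2-TZVP//B3LYP-D3(BJ)/def2-SVP in the gas phase. The saddle point stands at a barrier that comes to 18.9 kcal/mol in electronic energy above the separated molecules at M06-2X/def2-TZVP//B3LYP-D3(BJ)/def2-SVP in the gas phase. With B3LYP-D3(BJ)/def2-SVP as the reference, M06-2X/def2-TZVP//B3LYP-D3(BJ)/def2-SVP gives a barrier, counted from the separated molecules, that is 5.6 kcal/mol higher, in electronic energy in the gas phase.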